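The structures as drawn come first: `O=c1o[cH:7][cH:3][cH:5][cH:9]1.CC(C)(C)[C:8]#[CH:6]>>CC(C)(C)[C:8]1=[CH:6][C@H:9]2C(=O)O[C@@H:7]1[CH:3]=[CH:5]2`.

As drawn, from left to right, this step is a Diels-Alder reaction of a 2-pyrone with an alkyne.

In the pyrone, the reacting atom C7 carries the ring oxygen and the reacting atom C9 carries the ring's carbonyl carbon. C3 and C5 lie between them, with one hydrogen apiece. This partner is a six-membered ring of five carbons and one oxygen, with a second oxygen doubly bonded to the carbonyl carbon. In the alkyne, C8 carries a tert-butyl group, and C6 is the terminal carbon, with one hydrogen.

The right-hand side is a single molecule, `CC(C)(C)[C:8]1=[CH:6][C@@H:9]2[CH:5]=[CH:3][C@H:7]1OC2=O`, and it holds every atom of both partners. Two bonds form, C9-C6 and C7-C8: the terminal carbon of the alkyne is joined to the carbon on the carbonyl side, and the carbon with the tert-butyl group to the carbon on the ring oxygen. As drawn, no bond breaks. C5-C3 rises to a double bond, and C9-C5 and C3-C7 each drops to a single bond. C6-C8, a triple bond on the left, is a double bond on the right. C7 and C9 are now bridgeheads, linked by three bridges of two atoms each, and both are drawn as stereocentres.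

The two reaction energies told here are taken between the separate, relaxed molecules of the two sides, as the product side's energy less the reactant side's; energies, geometries and harmonic frequencies alike come from B3LYP-D3(BJ)/def2-SVP, gas phase; throughout this class two molecules become one.

This step has an electronic reaction energy of -36.6 kcal/mol; with zero-point energy it stands at -32.3 kcal/mol: a correction of +4.3 kcal/mol.

The correction is a change in zero-point energy, the energy that every vibration keeps even at absolute zero: where two molecules join, part of their translation and rotation turns into new vibrations, which add to the product side's zero-point energy.

Whatever the class, over 22,029 computed steps in which two molecules become one, the largest with 28 non-hydrogen atoms, the corrections have their median at +4.5 kcal/mol; +3.4 kcal/mol to +5.6 kcal/mol holds four in five; where no class is known, add 4.5 kcal/mol to the electronic reaction energy and keep a margin of 1.1 kcal/mol. That count is mostly of cycloadditions, though, and a whole class of any kind can lie outside its margin.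

Narrowed to this class (389 counted steps) the median correction is +4.1 kcal/mol and four in five fall between +3.7 kcal/mol and +4.6 kcal/mol; this step's own correction lies inside that range.

With the class known, add 4.1 kcal/mol to a further step's electronic reaction energy to get the one with zero-point energy, with a margin of 0.5 kcal/mol (how far that range reaches from its median); the two margins come from how far the corrections scatter; the error of the level itself is in neither.

Worked on this step, the rule by the count of molecules gives -32.1 kcal/mol; computed: -32.3 kcal/mol; 0.2 kcal/mol apart, inside the count's margin of 1.1 kcal/mol.

With the class's median instead, -36.6 kcal/mol plus 4.1 kcal/mol makes -32.5 kcal/mol, 0.2 kcal/mol away from the computed -32.3 kcal/mol, inside the class's margin of 0.5 kcal/mol; on this step neither rule is the closer.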